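I have two starting structures and two ways to join them. The sulfine is `N#CC/[CH:6]=[S+:4]/[O-:9]` and the alkyne is `COC(=O)C[C:7]#[CH:5]`. I start with the sulfine. C6 carries one hydrogen and the side chain with the cyano group, C6 is double-bonded to S4, and S4 holds O9. S4 bears the formal positive charge and O9 the formal negative one. Now the alkyne. C5 is the end with the hydrogen, and C7 is the substituted end, joined to a methylene that bears the ester group. The sulfine offers C6 and O9 as its two ends. The triple bond offers C5 and C7. Each end must find a partner, and there are two ways to pair them. I write both down.

One way puts O9 on the substituted carbon and C6 on C5: `N#CC/[CH:6]=[S+:4]/[O-:9].COC(=O)C[C:7]#[CH:5]>>COC(=O)C[C:7]1=[CH:5][C@@H:6](CC#N)[S:4][O:9]1`. The substituted carbon at oxygen path: this sulfine has two forms, and this step starts from the one with the larger group on carbon across from the oxygen; its barrier and reaction energy count from that form alone. Two bonds form here, C6-C5 and O9-C7, and they close a ring of five atoms in the order C7, C5, C6, S4, O9. The product is `COC(=O)CC1=C[C@@H](CC#N)SO1`.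

The other way swaps the partners, with C6 on the substituted carbon and O9 on C5: `N#CC/[CH:6]=[S+:4]/[O-:9].COC(=O)C[C:7]#[CH:5]>>COC(=O)C[C:7]1=[CH:5][O:9][S:4][C@@H:6]1CC#N`. The substituted carbon at carbon path: this sulfine has two forms, and this step starts from the one with the larger group on carbon across from the oxygen; its barrier and reaction energy count from that form alone. Two bonds form here too, C6-C7 and O9-C5, and the ring again has five atoms, now in the order C7, C5, O9, S4, C6. The product is `COC(=O)CC1=COS[C@@H]1CC#N`.

On each path C6-S4 drops to a single bond, and C5 and C7 end up joined by a double bond. Three questions stand open. How far have the new bonds come at each transition state? What barrier does each path have? How do the two products compare in energy?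

I go to the substituted carbon at oxygen path now. The reacting atoms form a ring of five atoms at the transition state. The optimised structure has 2.15 Å for C6-C5 and 2.28 Å for O9-C7 at the transition state of the substituted carbon at oxygen path. Distances are one measure. I also want bond orders, and the bond orders are of Wiberg's kind, in the IAO basis, at B3LYP-D3(BJ)/def2-SVP. On that measure, C6-C5 has covered 38% of the way to its product bond order at the transition state of the substituted carbon at oxygen path. O9-C7 has covered 23% of the way to its product bond order.

I turn to the substituted carbon at carbon path. Its reacting atoms also form a ring of five atoms. The optimised structure has 2.34 Å for C6-C7 and 2.06 Å for O9-C5 at the transition state of the substituted carbon at carbon path. In the calculation, C6-C7 has covered 32% of the way to its product bond order. O9-C5 has covered 31% of the way to its product bond order.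

I have both transition states, and I need their heights from one common zero. Unless something else is named, an energy here is an electronic energy at ωB97M-V/def2-TZVP on geometries from B3LYP-D3(BJ)/def2-SVP in the gas phase and a barrier is counted from the separated molecules. The two barriers come next. Going from the substituted carbon at oxygen path to the substituted carbon at carbon path raises the barrier in electronic energy above the separated molecules at ωB97M-V/def2-TZVP//B3LYP-D3(BJ)/def2-SVP in the gas phase by 1.6 kcal/mol, from 17.3 kcal/mol to 18.9 kcal/mol. The substituted carbon at oxygen path is favoured over the substituted carbon at carbon path, of the paths computed.

What sets the two transition states apart? Where does each one stand along its path? The transition state is early in both paths. And how do the two new bonds of the second path stand to each other? At the transition state of the substituted carbon at carbon path, C6-C7 and O9-C5 are about equally far along.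

Now I settle the question of the products. The reaction energy in electronic energy between the separate, relaxed molecules of the two sides at ωB97M-V/def2-TZVP//B3LYP-D3(BJ)/def2-SVP in the gas phase on the substituted carbon at oxygen path, -58.9 kcal/mol, and that on the substituted carbon at carbon path, -58.7 kcal/mol, are about the same.

One check remains: the barriers at the level of the geometries. The barrier in electronic energy above the separated molecules at B3LYP-D3(BJ)/def2-SVP in the gas phase on the substituted carbon at oxygen path, 6.7 kcal/mol, and that on the substituted carbon at carbon path, 7.3 kcal/mol, are about the same.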